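Look at the bonds that have to be made and broken in this reaction: `CO/[CH:5]=[CH:2]/[CH2:1][B:9](OC)OC.FC[CH:4]=[O:7]>>CO[C@H:5]([CH:2]=[CH2:1])[C@@H:4](CF)[O:7][B:9](OC)OC`. C5-C4 forms and B9-O7 forms, and C1-B9 breaks.

What do you have on the left? You have a chain of three carbons, C5, C2 and C1, with a double bond between C5 and C2. C5 carries a methoxy group. C1 carries the boron atom B9, which holds two methoxy groups of its own. The double bond is drawn with the methoxy group on C5 and the methylene C1 on opposite sides. The partner is a small aldehyde: C4 is the carbonyl carbon, O7 is its oxygen, and a fluoromethyl group stands on C4.

What happens to the carbon chain? The end that bonds to C4 is C5, the end that bears the methoxy group, and it is the end without boron. C5-C2 drops to a single bond and C2-C1 rises to a double bond. You are left with a vinyl group on C5, and C1 is its terminal methylene.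

And the boron? B9 leaves C1 and ends up on O7, and O7-C4 drops to a single bond. On the right, B9 carries three oxygens: O7 and those of its two methoxy groups. C4 keeps its fluoromethyl group and C5 keeps its methoxy group. Each of these two neighbouring carbons now has four different substituents, and both are drawn as stereocentres.

How do all these changes connect? Walk round the atoms: B9, O7, C4, C5, C2, C1 and back to B9. At the saddle point these reacting atoms form a ring of six atoms, and its shape is a boat. All six bonds that change lie on that ring.

How high is that saddle point?

Energies are electronic, at B3LYP-D3(BJ)/def2-SVP; the barrier is counted from the complex of the two partners; each number in a solvent rests on single points at the gas-phase geometries and is set against the gas phase; 0.5 kcal/mol or less counts as about the same. For this step the calculation finds a barrier of 12.3 kcal/mol in the gas phase. In the conductor-like model acetonitrile lowers the barrier by 0.4 kcal/mol and toluene lowers it by 0.2 kcal/mol: both count as about the same as in the gas phase. In SMD acetonitrile lowers the barrier by 0.2 kcal/mol and toluene raises it by 0.2 kcal/mol: both count as about the same as in the gas phase. Which of the two continuum models is used, the conductor-like one or SMD, moves the barrier by no more than 0.5 kcal/mol for either solvent. Charges are IAO charges. The labelled atoms are C1, C2, C4, C5, O7 and B9 as drawn, and at them C5-C4 and B9-O7 form, C1-B9 breaks, C2-C1 rises to a double bond, and C5-C2 and O7-C4 each drop to a single bond. At the transition state the labelled atoms bear 0.30 e less charge, signs aside, than at the reactant end of the path. In every 100 steps computed alike whose labelled atoms bear over 0.10 e less charge, signs aside, at the transition state, acetonitrile in the conductor-like model lowers the barrier in 31, raises it in 34 and leaves it about the same in 35: this step belongs to the 35 with about the same barrier; in SMD acetonitrile leaves this step's barrier about the same.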